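Look at this reaction on the board: `CC[CH:1]([OH:4])[CH2:3]C.[O:6]=[NH:2]>>CC[CH:1]=[O:4].C[CH2:3][NH:2][OH:6]`. The forecaster pictured a ring of the ene type, with a saturated carbon as the migrating unit in place of a hydrogen.

Before we follow that thought, read the drawing with me. Partner A is `CC[CH:1]([OH:4])[CH2:3]C`, which bears C1, C3, O4 and H4, and partner B is `[NH:2]=[O:6]`, which bears N2 and O6. C1 carries O4, and O4 carries H4. C3 is the methylene end of an ethyl group on C1. In partner B, N2 is double-bonded to O6. What has to happen? N2-C3 forms and O6-H4 forms, while C3-C1 breaks and H4-O4 breaks. C1-O4 rises to a double bond, and N2-O6 drops to a single bond. Go round the reacting atoms, C3, C1, O4, H4, O6, N2, and you count a ring of six atoms.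

What would such a shift cost? The forecaster reasoned that alkyl shifts are harder than hydrogen shifts because a carbon has no spherical orbital to bond on two sides at once. The forecaster argued that overlap in the bridging geometry should be poor and that the breaking carbon-carbon bond should be strong. The hydrogen transfer to O6 was expected to be easy, and the alkyl migration should govern the barrier. A number for the barrier was guessed on this reasoning.

And the geometry? The forecaster judged that the step should be mildly exothermic. For such a step, C3-C1 and N2-C3 were expected to be stretched and of comparable length. The breaking bond was expected to be marginally the longer of the two. The forecaster concluded that the transition state should sit near the midpoint of the path.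

Now to the calculation. How high is the climb? Barriers are counted from the separated molecules; unless something else is named they are given in electronic energy, in the gas phase, at ωB97M-V/def2-TZVP//B3LYP-D3(BJ)/def2-SVP. Between the two ends of the step lies a -16.9 kcal/mol reaction energy in electronic energy between the separate, relaxed molecules of the two sides at ωB97M-V/def2-TZVP//B3LYP-D3(BJ)/def2-SVP in the gas phase. A first figure for the climb is a barrier in electronic energy above the separated molecules at B3LYP-D3(BJ)/def2-SVP in the gas phase that comes to 49.4 kcal/mol. Where does that energy go? The 80.3 kcal/mol of electronic energy to distort partner A, the 5.8 kcal/mol of electronic energy to distort partner B and the electronic interaction energy of -36.7 kcal/mol between them add up to the barrier of 49.4 kcal/mol in electronic energy above the separated molecules at B3LYP-D3(BJ)/def2-SVP in the gas phase. The climb we set out to find is a barrier in electronic energy above the separated molecules at ωB97M-V/def2-TZVP//B3LYP-D3(BJ)/def2-SVP in the gas phase that comes to 62.9 kcal/mol. The blind forecast of 46.0 kcal/mol for the barrier in electronic energy above the separated molecules at ωB97M-V/def2-TZVP//B3LYP-D3(BJ)/def2-SVP in the gas phase came out 16.9 kcal/mol too low.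

Now look at the ring itself. Take the carbon-carbon bond: the optimised structures give C3-C1 at 1.53 Å at the reactant end of the path and C3-C1 at 2.27 Å at the transition state. The forecast of 2.12 Å for C3-C1 came out 0.15 Å too short, which counts as a hit. Turn to the new carbon-nitrogen bond: the path ends with N2-C3 at 1.46 Å at the product end of the path and passes through N2-C3 at 2.23 Å at the transition state. The forecast of 2.05 Å for N2-C3 came out 0.18 Å too short. And the hydrogen in transit? The saddle point has H4-O4 at 1.12 Å and O6-H4 at 1.29 Å.

What do the electrons do? Bond orders are Wiberg bond orders in the IAO basis and charges are IAO charges, at B3LYP-D3(BJ)/def2-SVP. Which partner feeds which? The gap from the HOMO of partner B to the LUMO of partner A at B3LYP-D3(BJ)/def2-SVP, 7.9 eV, is larger than the gap from the HOMO of partner A to the LUMO of partner B at B3LYP-D3(BJ)/def2-SVP, 4.4 eV. You can follow the charge as well: partner A has given up 0.28 e of charge at the transition state, and partner B has taken up 0.28 e of charge at the transition state. Inside partner B, the path has -0.18 e on O6 at the reactant end of the path and -0.35 e on O6 at the transition state. The two heavy-atom bonds of the ring that stay in place carry C1-O4 with a bond order of 1.38 and N2-O6 with a bond order of 1.43.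

So how far has each bond come at the saddle point? C3-C1 has made 63% of its change in bond order, and N2-C3 has made 42% of its change in bond order. For the hydrogen, H4-O4 has made 43% of its change in bond order, and O6-H4 has made 41% of its change in bond order. Along the path the bonds change in one stage. The four forming and breaking bonds have made 47% of their change in bond order on average at the transition state, and the calculation adds a synchronicity of 0.89 at the transition state. The blind forecast that the transition state would be central holds: this is a central transition state.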